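In `[CH:9]#[N+:7][CH2-:8].Brc1ccc([C:4]#[CH:2])cc1>>Brc1ccc([C:4]2=[CH:2][CH:9]=[N:7][CH2:8]2)cc1`, the alkyne carbon C4 carries a phenyl ring with a bromine atom para to the alkyne, and the terminal alkyne carbon C2 carries one hydrogen. On the other molecule, C9 carries one hydrogen, C8 carries two, and N7 stands between them with no group of its own. The step drawn here, read from left to right, is a 1,3-dipolar cycloaddition of a nitrile ylide to an alkyne.

The nitrile ylide `[CH:9]#[N+:7][CH2-:8]` is a chain of three heavy atoms, C9, N7 and C8. As drawn, N7 bears a formal positive charge, C8 bears a formal negative charge, and a triple bond joins C9 to the nitrogen. The alkyne `[CH:2]#[C:4]c1ccc(Br)cc1` bears no formal charge, and its bromine atom is attached to neither C2 nor C4. Each molecule therefore has two distinct ends: the ylide offers a methine carbon and a methylene carbon, and the alkyne offers a carbon with hydrogen and a carbon with the bromophenyl group.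

Two bonds form, and no bond breaks as drawn. C9-C2 forms between the two ends that each bear a single hydrogen. C8-C4 forms between the methylene end of the ylide and the alkyne carbon that holds the bromophenyl group. C2-C4 drops to a double bond, and the carbon-nitrogen triple bond of the ylide appears in the product as a double bond. Every atom of both molecules is found in the product.

What is new in the product `Brc1ccc(C2=CC=NC2)cc1` is a five-membered ring containing one nitrogen. The formal charges are gone, and the bromophenyl group now stands on a ring carbon.

B3LYP-D3(BJ)/def2-SVP, gas phase, for energies, geometries and harmonic frequencies alike; in this class two molecules meet at the saddle point, and both barriers count from the separated molecules. Added here is the change in zero-point energy, the energy that a molecule's vibrations keep even at absolute zero. A correction of +1.0 kcal/mol leads from 5.6 kcal/mol in electronic energy to 6.6 kcal/mol with zero-point energy. 31 reactions counted for the class: a median correction of +0.7 kcal/mol, four in five between +0.4 kcal/mol and +1.1 kcal/mol. What to try on a further reaction of the class: add 0.7 kcal/mol, allow a margin of 0.4 kcal/mol; at least four cases in five stayed inside that. This reaction's own sum, 6.3 kcal/mol, misses the computed 6.6 kcal/mol by 0.3 kcal/mol: inside the margin.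

How often such an estimate holds was counted on some computed cases of the class; for further cases it may hold less often.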